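What bonds change in `NO[C:8](N)=[O:1].C[CH:9](C)C>>C[C:9](C)(C)[C:8](N)(ON)[OH:1]`, and what does its barrier come to in two kinds of calculation?

C9-C8 forms, H9-O1 forms, C9-H9 breaks, and C8-O1 drops to a single bond. Steps of two public data sets, computed anew, with the same pattern of forming, breaking and order-changing bonds between the same elements make up its class.

Take the two molecules in turn. The one on the left, `NO[C:8](N)=[O:1]`, is built around a single carbon, C8. As drawn, C8 carries three things: O1 through a double bond, an amino group, and an oxygen that bears a further amino group. The amino group and that oxygen stay attached to C8 on both sides of the arrow, and neither is among the reacting atoms. The partner, `C[CH:9](C)C`, is isobutane. Its central carbon, C9, carries three methyl groups and one hydrogen, H9, and every bond in the molecule is a single bond. The methyl groups stay on C9 throughout. Both molecules are neutral as drawn.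

The reacting atoms are therefore C8, O1, C9 and H9. The carbon and the hydrogen of one bond of isobutane end up on the two atoms of one double bond of the other molecule: C9 attaches to C8, and H9 attaches to O1. At the saddle point, C9, H9, O1 and C8 make up a ring of four atoms.

The product, `C[C:9](C)(C)[C:8](N)([OH:1])ON`, is open-chain. What is new in it is a carbon-carbon bond and a hydroxyl group. C8 now bears C9, the hydroxyl oxygen O1, the amino group and the oxygen with its amino group, all through single bonds, and C9 bears three methyl groups and C8.

The geometries come from B3LYP-D3(BJ)/def2-SVP; the barriers, electronic energies in the gas phase, count from the separated molecules. This step's barrier is 87.1 kcal/mol at B3LYP/def2-SVP and 79.3 kcal/mol at B3LYP-D3(BJ)/def2-SVP: it moves by -7.8 kcal/mol. Over 89 steps of the class, computed alike, that change has a median of -4.8 kcal/mol; its middle eight tenths run from -6.6 kcal/mol to -3.8 kcal/mol: this step lies under the lower end of that span. Add the class's median to a barrier at B3LYP/def2-SVP: in eight of ten or more of these steps the sum lay within 1.8 kcal/mol of the barrier at B3LYP-D3(BJ)/def2-SVP; on a next step of the class allow for as much. For this step the sum is 82.3 kcal/mol and the barrier at B3LYP-D3(BJ)/def2-SVP 79.3 kcal/mol: 3.0 kcal/mol apart, outside the allowance; without the median added the miss is 7.8 kcal/mol; this step is itself among the 89 steps counted.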